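The question: how high is the barrier of `[CH:4](=[CH:5]\c1cc(ccc1OC)OC)/C(=O)c1ccco1.[cH:9]1[cH:7][cH:3]o[cH:8]1>>[CH:9]1=[CH:7][C@H:3]2[C@H:5](c3c(OC)ccc(OC)c3)[C@@H:4](C(=O)c3occc3)[C@@H:8]1O2`, and how long are the two forming bonds C5-C3 and C4-C8 at the saddle?

The forecaster reasoned that the furan would be a poor diene because it would give up the stabilisation of its ring. It reasoned that the ketone and its attached furyl ring would lower the acceptor orbital of the alkene and polarize it. The forecaster inferred that the beta carbon C5 would be the electrophilic end of the alkene. The electron-rich dimethoxyphenyl group was thought to work against this activation. The forecaster argued that this group would donate into the enone and stabilize the reactant through conjugation partly lost on reaction. It expected the alkene to be less reactive than a simple vinyl ketone, and it expected the barrier to go up somewhat. The forecaster judged that attractive contact between the rings and the furan would offset part of this increase. The forecaster judged the electronic barrier from this balance.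

The forecaster expected an asynchronous transition state. It reasoned that polarization would favour early bonding at the beta carbon, since charge could then flow from the furan toward the carbonyl as an enolate-like unit. The forecaster judged that benzylic stabilization at C5 would reduce this preference and would leave it standing. It expected C5-C3 to be the shorter forming bond, and it expected C4-C8 to be the longer one by a moderate gap.

In kind, the step is a Diels-Alder reaction.

OrbMol v2 (a neural network potential) produced the energies and geometries. The potential was trained to match ωB97M-V/def2-TZVPD. Energies and geometries both carry a correction from a small network trained on like steps at the potential's target DFT level.

For the energies, gas-phase electronic energy is meant, counted from the separated molecules.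

Turning to the height asked about, the calculation arrives at a barrier that comes to 18.0 kcal/mol. The blind forecast of 19.0 kcal/mol for the barrier turned out 1.0 kcal/mol too high. For the whole step there is a -10.2 kcal/mol reaction energy between the separated, relaxed molecules of both sides. The path was traced from a single initial conformer.

Now the geometry and the bonds. Wiberg bond orders and charges are those of GFN2-xTB. In the furan ring the computation yields a C3-C7 bond order of 1.26 at the saddle, a C7-C9 bond order of 1.57 and a C9-C8 bond order of 1.31. Across the alkene of the substrate stands a C5-C4 bond order of 1.34. The substrate has taken up electron density at the transition state, and the furan has given up electron density at the saddle point.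

The two forming bonds remain, and they close the oxygen-bridged ring of the product. The drawn product has C5-C3 of length 1.57 Å at the path's product end. Next to this come a C5-C3 bond order of 0.46 at the transition state and C5-C3 measuring 1.97 Å at the saddle. The forecast of 2.05 Å for C5-C3 turned out 0.08 Å too long. The other new bond has C4-C8 at 1.57 Å at the path's product end. Beside that stand a C4-C8 bond order of 0.30 at the saddle point and C4-C8 measuring 2.22 Å at the transition state. The guess of 2.27 Å for C4-C8 came out 0.05 Å too long. The carbonyl group on the alkene lies under the diene (endo), and the other approach is not told here.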